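I start with the drawing: `C(CCNC(=S)N1CC[C@@H](O)[C@H](O)[C@H]1C[OH:5])C.O=[C:3](C)[n+:2]1cn(C)cc1.O=C(C(C)C)[O-:6]>>[C@H]1(C[O:5][C:3](=O)C)N(C(=S)NCCCC)CC[C@@H](O)[C@@H]1O.C(C)(C(=O)[OH:6])C.c1c[n:2]cn1C`. The forecaster reasoned at once that the acyl carbon C3 was highly electrophilic. The change drawn is an acyl transfer from an acyl imidazolium ion to an alcohol, with a carboxylate taking the proton.

I read the partners next. In the substrate, O5 carries H5 and sits on a methylene group attached to the ring. In the acetyl methylimidazolium, C3 is bonded to N2, and that ring bears the positive charge. In the isobutyrate, O6 bears the negative charge. The bonds O5-C3 and H5-O6 form. The bonds C3-N2 and O5-H5 break. I commit to that reading.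

Back to the forecaster. The forecaster pictured the reactants as a tightly bound ion pair. It expected the carboxylate to lie near the cationic ring, held there by Coulomb attraction. It reasoned that part of this stabilisation would be given up as charge was neutralised at the acyl centre. It argued that this would be no true charge separation, because the charges would annihilate. It judged C3-N2 to be a weak bond because the ring nitrogen was cationic. The forecaster thought of the imidazole as an excellent leaving group. The forecaster assumed that a carboxylate would be a strong base. It expected the barrier to come from the cost of reorganising the ion pair and bending the acyl group.

On the proton, the forecaster reasoned that alkoxide character would be needed for attack. It expected the carboxylate to pull hard, so that O5-H5 would be clearly stretched at the saddle point. On the other bond, it expected C3-N2 to lengthen as C3 turned tetrahedral. It reasoned that expulsion of the imidazole would come mainly behind the attack of oxygen.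

I leave the forecast and turn to the calculation. Behind energies and structures stands OrbMol v2 (a neural network potential). The potential was built to copy ωB97M-V with def2-TZVPD. A small network taught on like steps at the potential's target DFT level adjusted the electronic energies and left the geometries unchanged. Counting starts at the minimum on the reactant side, with gas-phase electronic energy; at the start of the path the molecules lie together as a single complex.

How high is the step? I commit to the figure: the step comes with a barrier of 10.0 kcal/mol. The blind forecast of 11.0 kcal/mol for the barrier was 1.0 kcal/mol too high. For the step as a whole I note an energy change of -17.5 kcal/mol, from start to end of the path, the products staying together as one complex. Just one starting arrangement and conformer of the partners was followed.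

Now the bonds. GFN2-xTB yielded the Wiberg bond orders. I take the bond to the ring nitrogen. The computation yields C3-N2 at 1.45 Å at the reactant end of the path and C3-N2 measuring 1.52 Å in the transition structure. The forecast of 1.70 Å for C3-N2 was 0.18 Å too long.

At the acetyl carbon I read C3-N2 with a bond order of 0.81 and O5-C3 with a bond order of 0.37. The bond to the alcohol oxygen shows an O5-C3 distance of 1.89 Å at the saddle and O5-C3 measuring 1.36 Å at the product end.

Now the proton. Toward the carboxylate oxygen I find H5-O6 at 1.13 Å at the transition state and H5-O6 measuring 1.03 Å at the end of the path. Around H5 I read H5-O6 with a bond order of 0.52 in the transition structure and O5-H5 with a bond order of 0.31. The bond to O5 shows O5-H5 measuring 1.00 Å at the path's reactant end and O5-H5 measuring 1.29 Å at the saddle point. The guess of 1.22 Å for O5-H5 proved 0.07 Å too short. The electronic energies hold no zero-point energy, while a hydrogen moves in this step. Not drawn is a hydrogen bond at the end, from the former H5 to N2. Not drawn is a hydrogen bond at all three points, from a hydrogen on nitrogen that stays on its atom to an oxygen (two bonds from O6). At the end of this path the imidazole has left the carbon; a shallow tetrahedral adduct on the way is not ruled out at the reference level.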